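`O=[N+]([O-])c1ccc([C:4]#[N+:9][N-:8][CH:3]=[CH2:5])cc1`

How far along its path does the saddle point of this step lie, and where does that stand among steps of its kind?

Start with what sits on the atoms that react. C4 carries a para-nitrophenyl group: a benzene ring joined to C4 at one carbon, with a nitro group on the opposite carbon of that ring. C4 has no hydrogen. Its other neighbour is N9, joined to it by a triple bond as drawn, and N9 bears a formal positive charge. Next along the chain stands N8, which bears a formal negative charge, and N8 is joined to the vinyl group. The inner carbon of that vinyl group is C3, with one hydrogen. Its outer carbon is C5, a methylene end with two hydrogens. The reactant is thus an open chain of five atoms, C4, N9, N8, C3 and C5, with the para-nitrophenyl group on one terminus and the methylene at the other.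

With those labels on its atoms, the reaction runs `O=[N+]([O-])c1ccc([C:4]#[N+:9][N-:8][CH:3]=[CH2:5])cc1>>O=[N+]([O-])c1ccc([C:4]2=[N:9][N:8]=[CH:3][CH2:5]2)cc1`.

As drawn, from left to right, this step is a 1,5-electrocyclisation of an N-vinyl nitrile imine.

Now take the bonds one at a time. C4 and C5 are unbonded in the reactant, and C4-C5 forms: this is the one bond that forms in the step, and no bond breaks outright. N8-C3 is drawn single in the reactant and rises to a double bond. C3-C5 drops to a single bond. C4-N9 is drawn triple on the left and double on the right. N8-N9 is drawn single on both sides. The formal charges on N8 and N9 are gone in the product.

The product has a five-membered ring. Its members are C4, N9, N8, C3 and C5, in that order around the ring, and C5 closes it by its bond to C4. C5 keeps its two hydrogens and C3 keeps its one. The para-nitrophenyl group stays on C4 throughout.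

Energies are electronic, at B3LYP-D3(BJ)/def2-SVP in the gas phase, counted from the minimum at the reactant end of the path; how far a bond has come means the share made of its change in Wiberg bond order between the path's two ends. The barrier comes to 18.7 kcal/mol, the reaction energy to -37.5 kcal/mol. The saddle point in numbers: C4-C5 2.40 Å (bond order 0.33). The forming bond has come 28% of its way at the saddle point; the 104 steps of its class computed alike show a median of 26%, eight of ten between 25% and 28%: this step lies at the upper edge of that span, within a point of its end. Up to a reaction energy of -39.9 kcal/mol, their median, these steps make up the more downhill half, with saddle points at a median of 26%; the other half at 27%: within a point of each other: in this class the two halves do not part; this step is of the less downhill half. Its class beside two others computed alike, in the order of their median reaction energies; each gives that median and the median of how far the bonds have come at the saddle points: this step's class, 104 steps: -39.9 kcal/mol, 26%; a 1,3-dipolar cycloaddition of a diazo compound to an alkene, 675 steps: -23.3 kcal/mol, 34%; a loss of dinitrogen from a diazirine to a carbene, 54 steps: +2.2 kcal/mol, 37%. In this step's class the bonds have come within 2 points of the class's median in eight of ten or more of the steps: so much to allow for on a next step of the class. With the geometries unchanged, a better level, ωB97M-V/def2-TZVP, gives this step a reaction energy of -50.7 kcal/mol. ωB97M-V/def2-TZVP also gives this step a barrier of 13.8 kcal/mol, though there it is not clearly the better level. At ωB97M-V/def2-TZVP the median reaction energy for this step's class would be about -51 kcal/mol in place of -39.9 kcal/mol. At ωB97M-V/def2-TZVP the median reaction energy for the 1,3-dipolar cycloaddition of a diazo compound to an alkene would be about -31 kcal/mol in place of -23.3 kcal/mol. At ωB97M-V/def2-TZVP the median reaction energy for the loss of dinitrogen from a diazirine to a carbene would be about -3 kcal/mol in place of +2.2 kcal/mol, so over half of the steps counted for it are downhill, not uphill.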